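The groups at the reacting atoms can be read from the reaction as drawn: `[CH:4]#[N+:8][CH2-:6].CS[CH:1]=[CH2:2]>>CS[C@H:1]1[CH:4]=[N:8][CH2:6][CH2:2]1`. As drawn, from left to right, this step is a 1,3-dipolar cycloaddition of a nitrile ylide to an alkene.

The nitrile ylide is a chain of three heavy atoms that carries nothing beyond hydrogen. At one end stands C4, which bears one hydrogen and is joined by a triple bond to N8. N8 is the central atom of the chain and carries a formal positive charge. At the other end stands C6, a methylene carbon singly bonded to N8 and carrying a formal negative charge. The two formal charges cancel, and the molecule is neutral overall.

The alkene is methyl vinyl sulfide. Its double bond links C1 and C2. C1 bears one hydrogen and a methylthio group, attached through sulfur, which places the sulfur atom directly on a reacting carbon. C2 is a terminal methylene carbon with two hydrogens and no other group. The methyl group stands on sulfur, one atom removed from C1.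

Two bonds form between the molecules. C4-C1 joins the hydrogen-bearing end of the chain to the sulfur-bearing carbon of the alkene. C6-C2 joins the methylene end of the chain to the methylene end of the alkene. C1-C2 drops to a single bond.

The product holds a five-membered ring of four carbons and one nitrogen, and it carries no formal charge. In this ring C4 keeps its hydrogen and is joined to N8 by a double bond. C1 is a stereocentre as drawn, bearing hydrogen and the methylthio group. C2 and C6 are ring methylene carbons.

B3LYP-D3(BJ)/def2-SVP, gas phase, for energies, geometries and harmonic frequencies alike; in this class two molecules meet at the saddle point, and both barriers count from the separated molecules. Zero-point energy is what a molecule's vibrations keep at absolute zero; a barrier takes in its change from starting point to saddle point. The barrier goes from 7.3 kcal/mol in electronic energy to 8.6 kcal/mol with zero-point energy: by +1.3 kcal/mol. In the 104 reactions counted for this class the median correction is +1.4 kcal/mol, four in five from +1.0 kcal/mol to +1.6 kcal/mol. Adding 1.4 kcal/mol to the electronic barrier of each of these reactions gave the one with zero-point energy to within 0.4 kcal/mol in at least four cases in five: the margin to keep. For this reaction the sum is 8.7 kcal/mol, the computed barrier 8.6 kcal/mol: a gap of 0.1 kcal/mol, inside the margin.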